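Start with what is drawn on the two partners. The diene is `FC(F)(F)[C:6]([CH:9]=[CH2:1])=[CH2:7]`. Its inner carbon C6 bears the trifluoromethyl group and is bonded to the methylene end C7. The other inner carbon, C9, carries a hydrogen and is bonded to the second methylene end, C1. The aldehyde is `Fc1cccc(C[CH:3]=[O:8])c1`. Its carbonyl carbon C3 bears a benzyl group with a fluorine on the ring, and O8 is the carbonyl oxygen.

Two bonds form, and a ring of six atoms with O8 in it closes, but the partners can be paired in two ways. In the meta pairing, C7-C3 and C1-O8 form, as in `FC(F)(F)[C:6]([CH:9]=[CH2:1])=[CH2:7].Fc1cccc(C[CH:3]=[O:8])c1>>Fc1cccc(C[C@@H:3]2[CH2:7][C:6](C(F)(F)F)=[CH:9][CH2:1][O:8]2)c1`. In the para pairing, C1-C3 and C7-O8 form, as in `FC(F)(F)[C:6]([CH:9]=[CH2:1])=[CH2:7].Fc1cccc(C[CH:3]=[O:8])c1>>Fc1cccc(C[C@H:3]2[CH2:1][CH:9]=[C:6](C(F)(F)F)[CH2:7][O:8]2)c1`. On either pairing, C3-O8, C6-C7 and C1-C9 drop to single bonds, and C6-C9 rises to a double bond. Each pairing goes by two names, exo and endo, which gives four paths to follow.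

From the structures one would expect the trifluoromethyl group to make the diene electron poor and to polarise it unevenly. The forecaster reasoned that C7 would be the most electrophilic end of the diene. It reasoned that O8 would act as the electron-rich end of the carbonyl and C3 as the electron-poor end. The forecaster expected that O8 on C7 with C3 on C1 would be the best match, and that both para paths would have barriers below both meta paths. The forecaster argued that a meta path would put O8 on the less activated end and C3 next to the carbon with the trifluoromethyl group. The forecaster thought that a benzyl group on C3 would give an endo approach no orbital reward. The forecaster expected that the exo path of each pair would have a slightly lower barrier than the endo path.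

Unless the sentence names something else, read every energy as electronic energy at ωB97M-V/def2-TZVP on geometries from B3LYP-D3(BJ)/def2-SVP in the gas phase and every barrier as measured from the separated molecules. Now the four barriers. The blind forecast that the barriers would rise in the order the exo para path, the endo para path, the exo meta path and the endo meta path does not hold: in rising order of the barrier in electronic energy above the separated molecules at ωB97M-V/def2-TZVP//B3LYP-D3(BJ)/def2-SVP in the gas phase: the endo para path, 21.5 kcal/mol; the exo para path, 23.1 kcal/mol, and the endo meta path, 23.7 kcal/mol, and the exo meta path, 24.1 kcal/mol, about the same.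

Next come the transition states, where the reacting atoms form a ring of six atoms on all four paths. By bond order is meant the Wiberg bond order in the IAO basis, by charge the IAO charge, at B3LYP-D3(BJ)/def2-SVP. The transition state is central in all four paths. The new bonds can be read one path at a time. The optimised structures show C7-C3 at 2.07 Å and C1-O8 at 2.03 Å at the transition state of the exo meta path, and then C7-C3 at 2.10 Å and C1-O8 at 1.98 Å at the transition state of the endo meta path. The para pair shows C1-C3 at 2.08 Å and C7-O8 at 1.99 Å at the transition state of the exo para path, and then C1-C3 at 2.07 Å and C7-O8 at 1.96 Å at the transition state of the endo para path. For the carbonyl atoms C3 and O8, the exo para path has a charge of 0.17 e on C3 at the transition state of the exo para path and a charge of -0.43 e on O8. Its endo partner has a charge of 0.18 e on C3 at the transition state of the endo para path and a charge of -0.43 e on O8.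

Now the two para paths side by side. Of this pair, the endo para path is favoured over the exo para path, of the paths computed. The barrier in electronic energy above the separated molecules at ωB97M-V/def2-TZVP//B3LYP-D3(BJ)/def2-SVP in the gas phase of the exo para path lies 1.6 kcal/mol above that of the endo para path. Across all four paths, the calculation gives a range of 2.6 kcal/mol between the lowest and the highest value of the barrier in electronic energy above the separated molecules at ωB97M-V/def2-TZVP//B3LYP-D3(BJ)/def2-SVP in the gas phase in the series.

The ring products come next, starting with a reaction energy on the exo meta path of -31.7 kcal/mol in electronic energy between the separate, relaxed molecules of the two sides at ωB97M-V/def2-TZVP//B3LYP-D3(BJ)/def2-SVP in the gas phase. Beside it stands a reaction energy on the endo meta path of -32.1 kcal/mol in electronic energy between the separate, relaxed molecules of the two sides at ωB97M-V/def2-TZVP//B3LYP-D3(BJ)/def2-SVP in the gas phase. The para pair has a reaction energy on the exo para path of -30.9 kcal/mol in electronic energy between the separate, relaxed molecules of the two sides at ωB97M-V/def2-TZVP//B3LYP-D3(BJ)/def2-SVP in the gas phase. Its partner comes to a reaction energy on the endo para path of -31.2 kcal/mol in electronic energy between the separate, relaxed molecules of the two sides at ωB97M-V/def2-TZVP//B3LYP-D3(BJ)/def2-SVP in the gas phase.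

A second set of energies remains for the para pair, beginning with a barrier on the exo para path of 17.1 kcal/mol in electronic energy above the separated molecules at B3LYP-D3(BJ)/def2-SVP in the gas phase. Its partner shows a barrier on the endo para path of 14.9 kcal/mol in electronic energy above the separated molecules at B3LYP-D3(BJ)/def2-SVP in the gas phase.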